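`C1[CH:4](CCCC1)[N:7]([CH2:8][CH:2]1CC1)[C:3]([c:6]1[cH:5]cc([C@](O)(C)C(F)(F)F)cc1)=[O:1]`

A: Three rings: benzene, cyclohexane and cyclopropane. The benzene ring is bonded through C6 to the carbonyl carbon C3, and opposite C6 it bears a carbon with hydroxyl, methyl and trifluoromethyl groups. N7 on C3 holds the cyclohexane ring through C4 and the cyclopropane ring through the methylene C8. Here is the drawing: `C1[CH:4](CCCC1)[N:7]([CH2:8][CH:2]1CC1)[C:3]([c:6]1[cH:5]cc([C@](O)(C)C(F)(F)F)cc1)=[O:1]`

B: The moving part is C3-N7. The motion is a turn about the bond from carbon to nitrogen in a tertiary amide.

A: All the figures have one origin. The source of both energies and geometries is OrbMol v2, a neural network potential. The forecaster saw the kind of step, the drawing and a short note on the start, and no number.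

B: The forecaster took the axis for an amide bond and traced the barrier to lost donation from the N7 lone pair once the plane at N7 turned perpendicular, with N7 going pyramidal and the bond stretching almost to a single bond. It judged that the aryl ring competed for the carbonyl, though the ring was already twisted. It weighed more heavily the crowding by the two groups on N7, which rotation partly relieved. It gave the electron-poor substituent across the ring little weight. For the end state it placed the demanding methine C4 better beside the small O1 than beside the ring, and called that form slightly more stable.

A: Now the calculation. OrbMol v2 was built to copy ωB97M-V in def2-TZVPD.

B: Energies come first. Counting starts at the starting form, with gas-phase electronic energy. The calculation returns a 13.0 kcal/mol barrier. A single starting conformer underlies the barrier.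

A: On the barrier the forecaster gave 14.5 kcal/mol, which is 1.5 kcal/mol too high. The profile also gives 10.5 kcal/mol for the reverse step. Counted from the start, the final form is 2.5 kcal/mol higher. For end minus start the forecast came to -0.5 kcal/mol, 3.0 kcal/mol too low.

B: On to the geometry. At the transition state C3-N7 measures 1.44 Å; it is 1.36 Å before the turn and 1.36 Å after the turn. For the axis at the saddle point the forecast was 1.45 Å, 0.01 Å too long. The sum of the three bond angles at N7 reads about 340° in the transition structure, against 359° before the turn and 359° after the turn.

A: Follow the substituents on N7. The dihedral angle O1-C3-N7-C8 passes from about 5° before the turn to 70° in the transition structure and to about 160° after the turn. The torsion angle O1-C3-N7-C4 is about -165° before the turn, -61° in the transition structure and about -10° after the turn. The side of O1 is held by C8 before the turn and by C4 after the turn. At the transition state C8 and C4 straddle the carbonyl plane and lean toward O1.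

B: The neighbours join in. The group joined through C6-C3 turns as well. The departure from flat about C6-C3 reads about 5° at the saddle, against about 60° before the turn and about 50° after the turn. N7-C8 turns as well on the way. Before the turn the torsion C3-N7-C8-C2 is about 90°, at the saddle point 67°, after the turn about -40°.

A: One limit remains. Just one of the two paths over the top was calculated.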